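`C[c:1]1[n:8][n:9](-c2cccc(-c3ccncc3)c2)[c:4](=O)[o:3]1`

The two bonds that break are C1-O3 and N9-C4, as the labelled reaction makes plain: `C[c:1]1[n:8][n:9](-c2cccc(-c3ccncc3)c2)[c:4](=O)[o:3]1>>C[C:1]#[N+:8][N-:9]c1cccc(-c2ccncc2)c1.O=[C:4]=[O:3]`. As drawn, from left to right, this step is a loss of carbon dioxide from a 1,3,4-oxadiazol-2(3H)-one to a nitrile imine.

The reactant is one neutral molecule with three rings. Its five-membered ring runs C1, N8, N9, C4, O3 and back to C1, with O3 as the ring oxygen and N8 and N9 as adjacent ring nitrogens. C1 bears a methyl group outside the ring and, in the form with localised bonds, is joined to N8 by a double bond. N9 bears an aryl group: a phenyl ring with a pyridine ring attached meta to N9. The pyridine ring is joined through the carbon opposite its nitrogen. C4 stands between N9 and O3 and carries a carbonyl oxygen outside the ring. Neither aryl ring holds a labelled atom, and the methyl group holds none either.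

Breaking C1-O3 and N9-C4 cuts the five-membered ring in two places, and two molecules come out of the step. One holds C4, O3 and the carbonyl oxygen: C4-O3 rises to a double bond, and C4 now bears two double bonds to oxygen, as carbon dioxide. The other is an open chain of C1, N8 and N9, with N8 still bonded to N9. In this chain C1-N8 is a triple bond and C1 keeps the methyl group. N8 carries a formal positive charge, and N9 carries a formal negative charge along with the aryl group.

Both barriers are electronic energies in the gas phase, counted from the reactant at its lowest located minimum, on geometries from B3LYP-D3(BJ)/def2-SVP. -2.6 kcal/mol: by so much this step's barrier moves from B3LYP-D3(BJ)/def2-SVP, 53.8 kcal/mol, to B3LYP-D3(BJ)/def2-TZVP, 51.2 kcal/mol. Eight of ten of the 54 steps of its class computed alike show a move between -3.3 kcal/mol and -2.5 kcal/mol, with a median of -2.6 kcal/mol: this step lies inside that span. Add the class's median to a barrier at B3LYP-D3(BJ)/def2-SVP: in eight of ten or more of these steps the sum lay within 0.7 kcal/mol of the barrier at B3LYP-D3(BJ)/def2-TZVP; on a next step of the class allow for as much. For this step the sum is 51.2 kcal/mol and the barrier at B3LYP-D3(BJ)/def2-TZVP 51.2 kcal/mol: 0.0 kcal/mol apart, within the allowance; with nothing added the two barriers lie 2.6 kcal/mol apart; this step is itself among the 54 steps counted.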